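Student: What can I say about the barrier of this rearrangement before I have a calculation for the molecule itself?

Tutor: Before anything is computed for this molecule, what is there to go on? Two things: the drawings, and what has been found for other reactions that change the same bonds. Begin with the drawings. The reactant is `C/[N:7]=[C:5](\N)N[O:3][C:1](N)=O` and the product is `C[N:7]([C:1](N)=O)[C:5]1(N)N[O:3]1`.

In the reactant, O3 links a nitrogen that carries hydrogen to C1, the carbon of the terminal carbamoyl group. That same nitrogen is attached to C5, and C5 is doubly bonded to N7, which carries a methyl group. In the product the carbamoyl carbon sits on N7, and O3 is attached to C5. The bond C1-O3 breaks. The bond C1-N7 forms. The bond C5-O3 forms, so the product holds a ring of three atoms made of C5, O3 and the nitrogen between them. The bond C5-N7 drops to a single bond. At the saddle point the reacting atoms C1, O3, C5 and N7 form a ring of four atoms.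

How high is the climb for this molecule itself? On conventions, what follows is electronic energy at ωB97M-V/def2-TZVP on geometries from B3LYP-D3(BJ)/def2-SVP in the gas phase wherever nothing else is named, with each barrier counted from the minimum at the reactant end of the path. The calculation finds a barrier of 44.2 kcal/mol in electronic energy above the minimum at the reactant end of the path at ωB97M-V/def2-TZVP//B3LYP-D3(BJ)/def2-SVP in the gas phase. Where does the product lie? The same path ends with a reaction energy of 16.8 kcal/mol in electronic energy between the minima at the two ends of the path at ωB97M-V/def2-TZVP//B3LYP-D3(BJ)/def2-SVP in the gas phase.

Now step back and ask what was available beforehand. Which reactions count as relatives, and how many are there?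

The class is defined by the bonds that form, break and change their bond order (C1-N7 and C5-O3 form, C1-O3 breaks, and C5-N7 changes its bond order), by one reactant molecule and by the RGD1 data set, computed anew at B3LYP-D3(BJ)/def2-SVP; nothing else is shared by rule. The numbers of the class are counted over 47 of the reactions of this class from the RGD1 data set that we have computed anew, each with a path of our own that joins its two ends.

The anchor taken from this set is a median barrier of the class of 63.2 kcal/mol in electronic energy above the minimum at the reactant end of the path. Toward the bottom of the spread stands a 10th-percentile barrier of the class of 49.1 kcal/mol. For the energy of reaction, the set has a median reaction energy of the class of 21.1 kcal/mol in electronic energy.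

How does this serve our molecule? For the barrier, the class card's estimate of 64.5 kcal/mol for the barrier in electronic energy above the minimum at the reactant end of the path at ωB97M-V/def2-TZVP//B3LYP-D3(BJ)/def2-SVP in the gas phase, made without this reaction, came out 20.3 kcal/mol too high. How good is such a procedure across the set? The count over the set yields a mean absolute error of 12.3 kcal/mol for the card's own estimate of the barrier in electronic energy (the median of the other members), each member left out in turn.

Lengths can be treated in the same way. What does the set say about the breaking bond? Its spread runs between a 10th-percentile C1-O3 length of 1.67 Å at the transition states of the class and a 90th-percentile C1-O3 length of 2.28 Å. For the ring-closing bond there is a 90th-percentile C5-O3 length of 2.02 Å. This molecule's own saddle point has lengths of 1.49 Å for C1-N7 and 2.06 Å for C5-O3 and 2.28 Å for C1-O3 at the transition state. Bond by bond, then: the class card's estimate of 2.21 Å for C1-N7 at the transition state, made without this reaction, came out 0.72 Å too long. Next, the class card's estimate of 1.71 Å for C5-O3 at the transition state, made without this reaction, came out 0.35 Å too short. Finally, the class card's estimate of 2.17 Å for C1-O3 at the transition state, made without this reaction, came out 0.11 Å too short.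

How far have the bonds come at that point? For this question, bond orders are Wiberg bond orders in the IAO basis, at B3LYP-D3(BJ)/def2-SVP. By that count, at the transition state, C1-N7 is further along than C5-O3, and C1-O3 is further along than C5-O3 at the transition state. As for the place of the saddle point along the path, this is a central transition state.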